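`C1(C[C@@:7]([C:1](=[O:4])[NH:2][c:3]2ccc(c[cH:5]2)C#N)(C)NN=1)C(F)(F)F`

Beside the moving bond I find a carbonyl on one flank and an amide nitrogen on the other. C1 carries O4 and reaches C7, a ring carbon with no hydrogen on it. C7 holds a methyl group and belongs to a ring with a nitrogen-nitrogen link, a methylene group and a carbon bearing a trifluoromethyl group. N2 holds H2 and C3. C3 opens a benzene ring, and a cyano group sits across that ring from it. I draw it all out: `C1(C[C@@:7]([C:1](=[O:4])[NH:2][c:3]2ccc(c[cH:5]2)C#N)(C)NN=1)C(F)(F)F`

The step is a turn about the carbon-nitrogen bond of an N-aryl amide. I take C1-N2 as my axis and let the carbonyl and the nitrogen turn against each other. A neural network potential named OrbMol v2 gave energies and structures. I write down my questions. Which atom faces O4 at each end of the turn? How far does the axis stretch on the way? Does N2 stay flat, or does it fold? Does the benzene ring tilt about its own bond? What does the climb cost, and where does the end sit against the start?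

I begin with the faces of the carbonyl. The side of O4 is held by C3 at the start and by H2 at the end. I follow the hydrogen first. The dihedral angle O4-C1-N2-H2 runs from about 175° at the start to 66° at the saddle and to about 0° at the end. Now I follow the ring carbon. The torsion O4-C1-N2-C3 reads -63° in the transition state, against about 0° at the start and about -155° at the end. I picture the top of the path. At the transition state C3 and H2 straddle the carbonyl plane and lean toward O4.

Now I read the axis itself. C1-N2 is 1.37 Å at the start, 1.45 Å in the transition state and 1.37 Å at the end. I move on to the bonds at C1. C1-O4 reads 1.20 Å at the saddle point, against 1.21 Å at the start and 1.21 Å at the end. C1-C7 is 1.53 Å at the saddle point, against 1.55 Å at the start and 1.55 Å at the end. I check N2 by adding up its angles. The total of the bond angles around N2 moves from 360° through about 340° in the transition structure to 356°.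

The axis does not turn alone. A turn about C7-C1 comes with the motion. N2-C3 turns as well on the way. The tilt about N2-C3, counted from flat, moves from about 5° through about 30° in the transition state to about 60°.

I come to the energies. Barriers count from the starting form, as gas-phase electronic energy, if nothing else is said. The path crosses a saddle point 11.9 kcal/mol above the start in electronic energy. The same crossing carries a barrier of 11.9 kcal/mol in free energy at 298 K, low modes treated after Grimme. The barrier belongs to a single initial conformer. The end lies 4.8 kcal/mol above the start in electronic energy. From there the molecule faces a return barrier of 7.1 kcal/mol in electronic energy. The potential imitates ωB97M-V in def2-TZVPD. In free energy at 298 K the end lies at 4.7 kcal/mol against the start. Only one of the two paths over the top was computed.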